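Take the cyanomethyl member as drawn: `C[C:3](C)([CH2:8]CC#N)[N+:4](C)(C)[O-:7]>>C[C:3](C)=[CH:8]CC#N.C[N:4](C)[OH:7]`. C3 carries two methyl groups and the nitrogen N4. N4 has a formal positive charge, two methyl groups of its own and the oxygen O7, which bears the formal negative charge. C8 stands next to C3 and holds H8, a second hydrogen and one other group. That group is the one thing that varies.

What must happen can be read from the two sides of the arrow. H8 moves from C8 to O7: H8-O7 forms and H8-C8 breaks. C3-N4 breaks as well, and C8-C3 rises to a double bond. Two molecules come out, the alkene `CC(C)=CCC#N` and the hydroxylamine `CN(C)O`, and the hydroxylamine is the same in all five members.

What differs between the members, as drawn? All five groups join C8 through a carbon atom. In `C[C:3](C)([CH2:8]C#N)[N+:4](C)(C)[O-:7]` and `COC(=O)[CH2:8][C:3](C)(C)[N+:4](C)(C)[O-:7]` that carbon carries a multiple bond, to nitrogen in the cyano group and to oxygen in the methoxycarbonyl group. In the other three it is saturated. In `C[C:3](C)([CH2:8]C(F)F)[N+:4](C)(C)[O-:7]` it bears two fluorine atoms, and in `C[C:3](C)([CH2:8]C1CC1)[N+:4](C)(C)[O-:7]` it belongs to the cyclopropyl ring. In `C[C:3](C)([CH2:8]CC#N)[N+:4](C)(C)[O-:7]` it is a methylene carbon that stands between C8 and a cyano group.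

From the structures alone, how would the five barriers line up? The forecaster reasoned that H8 would leave C8 ahead of the break at C3-N4, and that C8 would carry a partial negative charge. Groups that acidify H8, spread that charge or conjugate with the forming double bond should lower the barrier. The forecaster expected that the cyano member would have the lowest barrier, because its group should help in all these ways. The forecaster judged that the methoxycarbonyl member would come second, because its group should withdraw electrons somewhat less. The difluoromethyl group was thought to act by induction alone, and it should sit in the middle. The cyclopropyl group might help the forming double bond a little, but it should do little for the charge on C8 and should stand above that. The forecaster judged that the cyanomethyl member would have the highest barrier, because the saturated carbon would insulate its cyano group from C8.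

Now the energies. Throughout, the level is ωB97M-V/def2-TZVP//B3LYP-D3(BJ)/def2-SVP in the gas phase, the energies are given in electronic energy and a barrier is counted from the reactant at its lowest located minimum, unless something else is named. The blind forecast that the barriers would rise in the order the cyano member, the methoxycarbonyl member, the difluoromethyl member, the cyclopropyl member and the cyanomethyl member does not hold: in rising order of the barrier in electronic energy above the reactant at its lowest located minimum at ωB97M-V/def2-TZVP//B3LYP-D3(BJ)/def2-SVP in the gas phase: the methoxycarbonyl member, 14.8 kcal/mol; the cyano member, 17.2 kcal/mol; the difluoromethyl member, 22.7 kcal/mol; the cyclopropyl member, 25.1 kcal/mol, and the cyanomethyl member, 25.7 kcal/mol, about the same. The spread comes to a range of 10.9 kcal/mol between the lowest and the highest value of the barrier in electronic energy above the reactant at its lowest located minimum at ωB97M-V/def2-TZVP//B3LYP-D3(BJ)/def2-SVP in the gas phase in the series. Beside it stands a range of 5.4 kcal/mol between the lowest and the highest value of the barrier in electronic energy above the reactant at its lowest located minimum at B3LYP-D3(BJ)/def2-SVP in the gas phase in the series.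

Now the reaction energies. In rising order of the reaction energy in electronic energy between the separate, relaxed molecules of the two sides at ωB97M-V/def2-TZVP//B3LYP-D3(BJ)/def2-SVP in the gas phase: the cyano member, 0.9 kcal/mol; the cyclopropyl member, 2.3 kcal/mol, and the methoxycarbonyl member, 2.5 kcal/mol, about the same; the cyanomethyl member, 4.6 kcal/mol; the difluoromethyl member, 5.7 kcal/mol. Does the reaction energy go along with the barrier here?

Among the five members, in five of the eight pairs that differ in both, the lower barrier in electronic energy above the reactant at its lowest located minimum at ωB97M-V/def2-TZVP//B3LYP-D3(BJ)/def2-SVP in the gas phase goes with the lower reaction energy between the separate, relaxed molecules of the two sides, in the other three with the higher: the two do not go one way together; in one further pair the barrier differs though the reaction energy does not.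

Next comes the bond to nitrogen at the transition state. In rising order of the length of C3-N4 at the transition state: the methoxycarbonyl member, 1.81 Å; the cyano member, 1.94 Å; the difluoromethyl member, 2.12 Å; the cyanomethyl member, 2.19 Å; the cyclopropyl member, 2.24 Å. Does the C3-N4 distance at the transition state go along with the barrier?

Among the five members, in every pair that differs in both, the lower barrier in electronic energy above the reactant at its lowest located minimum at ωB97M-V/def2-TZVP//B3LYP-D3(BJ)/def2-SVP in the gas phase goes with the shorter C3-N4 distance at the transition state.

Next comes the hydrogen on its way from C8 to O7. The optimised structures have H8-C8 measuring 1.40 Å at the transition state of the methoxycarbonyl member, H8-C8 measuring 1.37 Å at the transition state of the cyano member and H8-C8 measuring 1.33 Å at the transition state of the difluoromethyl member. Then come H8-C8 measuring 1.30 Å at the transition state of the cyanomethyl member and H8-C8 measuring 1.28 Å at the transition state of the cyclopropyl member. Does the H8-C8 distance at the transition state go along with the barrier?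

Among the five members, in every pair that differs in both, the lower barrier in electronic energy above the reactant at its lowest located minimum at ωB97M-V/def2-TZVP//B3LYP-D3(BJ)/def2-SVP in the gas phase goes with the longer H8-C8 distance at the transition state; in two further pairs the barrier differs though that distance does not.

Now for how far each bond has come. Bond orders are Wiberg bond orders in the IAO basis, at B3LYP-D3(BJ)/def2-SVP. The transition state is central in all five members. H8-C8 stands at 52% of its change in bond order at the transition state of the methoxycarbonyl member, and C3-N4 stands at 25% of its change in bond order. H8-C8 is further along than C3-N4 at the transition state of the methoxycarbonyl member. The other case to set beside it: H8-C8 stands at 44% of its change in bond order at the transition state of the cyclopropyl member, and C3-N4 stands at 61% of its change in bond order. By this measure, the forecaster's guess that H8 would leave C8 ahead of the break at C3-N4 does not hold for this member. At the transition state of the cyclopropyl member, H8-C8 and H8-O7 are about equally far along.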